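Put yourself where the forecaster stood. The forecaster could see the structures, the bonds that change, the level of theory, the medium and what was asked, and it could see no number from the calculation. Here is the step: `FC(F)(F)/[C:6]([CH:2]=[CH2:4])=[CH:9]\CCC/[CH:1]=[CH:7]/Cl>>FC(F)(F)[C:6]1=[CH:2][CH2:4][C@H:7](Cl)[C@H:1]2CCC[C@H:9]12`. As drawn, from left to right, this step is an intramolecular Diels-Alder reaction.

Read the structures with me. C4 is a methylene end bonded to C2, and C2 is bonded to C6, which carries the trifluoromethyl group. C6 is double-bonded to C9. A chain of three carbons runs from C9 to C1, and C1 is double-bonded to C7, which carries the chlorine. Which bonds are new? C4-C7 forms and C9-C1 forms. As drawn, C2-C6 rises to a double bond, and C4-C2, C6-C9 and C7-C1 each drop to a single bond. The product as drawn has a six-membered ring fused to a five-membered ring. The ring fusion at this saddle point is trans.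

How high a barrier would someone in that seat expect? The forecaster reasoned that the trifluoromethyl group would pull electron density from the diene. It judged that the chlorine would do little to the alkene, and it concluded that neither partner would be strongly activated. The forecaster expected a climb above a typical activated intermolecular case, and it thought the tether would help. It thought that the trans arrangement would demand a further stretch of the short tether.

And the two new bonds at the saddle point? The forecaster reasoned that the chain would hold C9 and C1 close, so it expected C9-C1 to be the shorter of the pair. It expected C4-C7 to stay longer, and it thought the chlorine could stabilize partial charge at C7. The forecaster pictured both bonds partly formed and the diene only partly flattened, and it concluded that the transition state would be central.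

Now turn to the calculation. The setting, unless another is named: electronic energy, ωB97M-V/def2-TZVP//B3LYP-D3(BJ)/def2-SVP, the gas phase, with a barrier measured from the reactant at its lowest located minimum.

How high is the climb? The calculation gives a barrier of 25.3 kcal/mol at ωB97M-V/def2-TZVP//B3LYP-D3(BJ)/def2-SVP in the gas phase, in electronic energy, above the reactant at its lowest located minimum. The blind forecast of 28.0 kcal/mol for the barrier in electronic energy above the reactant at its lowest located minimum at ωB97M-V/def2-TZVP//B3LYP-D3(BJ)/def2-SVP in the gas phase turned out 2.7 kcal/mol too high.

The far side of the path brings a reaction energy of -44.4 kcal/mol at ωB97M-V/def2-TZVP//B3LYP-D3(BJ)/def2-SVP in the gas phase, in electronic energy, between the reactant and the product, each at its lowest located minimum.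

What does the saddle point look like? The optimised structure has a single imaginary frequency of 482i cm-1. Take the bond to the methylene end: the geometry shows a C4-C7 distance of 2.31 Å at the transition state. The forecast of 2.50 Å for C4-C7 turned out 0.19 Å too long.

What of the bond next to the chain? The same structure has a C9-C1 distance of 2.20 Å. The forecast of 2.15 Å for C9-C1 turned out 0.05 Å too short, which counts as a hit.

Set the pair side by side: C9-C1 at the transition state, 2.20 Å, is shorter than C4-C7, 2.31 Å. Beside these stand a C4-C7 distance of 1.53 Å at the product end of the path and a C9-C1 distance of 1.54 Å. In the motion across the saddle point, C4-C7 makes up 60% of the stretching of the two forming bonds in the imaginary mode, and C9-C1 makes up 40% of the stretching of the two forming bonds in the imaginary mode.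

How far have the bonds come at that point? Bond orders are Wiberg bond orders in the IAO basis and charges are IAO charges, at B3LYP-D3(BJ)/def2-SVP. Along the path the bonds change in one stage, and along the path C9-C1 and C4-C7 change together. The calculation assigns a synchronicity of 0.96 at the transition state. You can read a bond order of 0.33 for C4-C7 at the transition state and a bond order of 0.35 for C9-C1 for the new bonds. Inside the four-carbon unit you find a bond order of 1.33 for C2-C6, a bond order of 1.55 for C4-C2 and a bond order of 1.44 for C6-C9. The chlorine-bearing end carries a bond order of 1.51 for C7-C1.

Now express the new bonds as progress. C4-C7 has made 33% of its change in bond order, and C9-C1 has made 36% of its change in bond order. On average the two forming bonds stand at 35% of their change in bond order. The blind forecast that the transition state would be central does not hold: this is an early transition state.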